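Which groups sit at the reacting atoms of `CC(C)C[S@@:9](=O)[O:3][CH2:2][C:7]#[CH:6]>>CC(C)C[S@:9](=O)([CH:6]=[C:7]=[CH2:2])=[O:3]`? S9 carries an isobutyl group, an oxygen drawn double, and O3. O3 carries C2, a methylene carbon. C2 is joined to C7, the inner carbon of a terminal alkyne, and the alkyne's end, C6, bears one hydrogen.

The step drawn here, read from left to right, is a [2,3] rearrangement of a propargyl sulfinate to an allenyl sulfone.

What is each molecule? On the left stands `[CH:6]#[C:7][CH2:2][O:3][S@:9](=O)CC(C)C`, a sulfinate ester in which S9 reaches the propargyl group only through O3. The five atoms S9, O3, C2, C7 and C6 form an open chain in this order. On the right stands `[CH2:2]=[C:7]=[CH:6][S:9](=O)(=[O:3])CC(C)C`, a sulfone. Here S9 carries the isobutyl group, two oxygens drawn double, one of them O3, and C6. C6, C7 and C2 make up an allene, with C7 as its middle carbon, C2 as its methylene end, and C6 as the carbon that bears sulfur and one hydrogen.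

Which bonds are new, and which are gone? C6-S9 forms, a carbon-sulfur bond that the left side lacks. C2-O3 breaks, and O3 stays bonded to S9 alone. O3-S9 rises to a double bond, and C7-C2 rises to a double bond. C6-C7 is drawn triple on the left and double on the right.

Each reaction energy is taken between the reactant and the product, each at its lowest located minimum; the comparison is of electronic energies in the gas phase; both levels are run on one set of geometries, from B3LYP-D3(BJ)/def2-SVP. At B3LYP/def2-SVP this step's reaction energy is 0.6 kcal/mol; at B3LYP-D3(BJ)/def2-SVP it is 0.3 kcal/mol; the shift is -0.3 kcal/mol. Within the class, over 78 counted steps, the same change of level shifts the reaction energy by -2.6 kcal/mol in the median, by -4.3 kcal/mol to -0.1 kcal/mol in eight of ten; this step, one of those counted, lies inside that span. Given a further step of the class, the estimate of the reaction energy at B3LYP-D3(BJ)/def2-SVP is the value at B3LYP/def2-SVP less 2.6 kcal/mol, usually to within 2.5 kcal/mol (how far the span above reaches from its median); it is the shift's spread that the margin measures: how near either level comes to the true value is another matter. This step by the rule: 0.6 kcal/mol less 2.6 kcal/mol comes to -2.0 kcal/mol; the calculation at B3LYP-D3(BJ)/def2-SVP has 0.3 kcal/mol; the difference, 2.3 kcal/mol, is inside the margin.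

How often such an estimate holds was counted on some computed cases of the class; for further cases it may hold less often.

The def2-SVP basis is too small for the bonds of oxidised sulfur. For steps of this kind the more reliable ωB97M-V/def2-TZVP puts the reaction energy about 12 kcal/mol lower than B3LYP-D3(BJ)/def2-SVP does, which would make it about -12 kcal/mol for this step. In electronic energy the step is therefore downhill, not uphill.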